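Which groups sit on the reacting atoms of `COc1ccccc1[S@:2](=O)[O:8][CH2:5][C:9](C)=[CH2:7]>>COc1ccccc1[S:2](=O)([CH2:7][C:9](C)=[CH2:5])=[O:8]`? Sulfur S2 bears three atoms: an unlabelled oxo oxygen, a ring carbon of an aryl group, and O8. The aryl ring carries a methoxy group on the carbon next to the one bonded to S2. O8 links S2 to the methylene carbon C5. C5 is bonded to C9, which carries a methyl group and a double bond to the terminal methylene carbon C7. S2 is drawn as a stereocentre.

What class of step is this?

The step drawn here, read from left to right, is a [2,3] rearrangement of an allyl sulfinate to an allyl sulfone.

Which bonds change? C7-S2 forms, and this joins the terminal methylene carbon of the reactant to sulfur. C5-O8 breaks, and this parts O8 from the carbon chain. C7-C9 drops to a single bond, and C9-C5 rises to a double bond. O8-S2 rises to a double bond.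

Which atoms make up the ring at the saddle point? S2, O8, C5, C9 and C7 form a ring of five atoms there, closed by the forming bond between C7 and S2 and by the breaking bond between C5 and O8.

What is new in the product? Its sulfur is a sulfone centre bearing four atoms: the aryl carbon, two doubly bonded oxygens and C7. C5 is the terminal methylene carbon of the new alkene, and S2 is no longer drawn as a stereocentre.

Barriers from the reactant at its lowest located minimum, in electronic energy, in the gas phase, on geometries optimised at B3LYP-D3(BJ)/def2-SVP. 38.7 kcal/mol at B3LYP-D3(BJ)/def2-SVP, 39.5 kcal/mol at ωB97M-V/def2-TZVP: this step's barrier moves by +0.8 kcal/mol between the two. In its class 98 steps are computed alike, median move +0.7 kcal/mol; between -0.7 kcal/mol and +1.6 kcal/mol fall eight of ten moves: this step lies inside that span. A median move of +0.7 kcal/mol is less than the scatter around it: the allowance counts for more than the median; what carries over to a next step computed alike is the barrier at B3LYP-D3(BJ)/def2-SVP plus the class's median, with an allowance of 1.4 kcal/mol, as an estimate of the barrier at ωB97M-V/def2-TZVP: in the class itself that held for eight of ten or more of the steps. With no median added, this step's two barriers, 38.7 kcal/mol and 39.5 kcal/mol, are 0.8 kcal/mol apart; adding the median gives 39.4 kcal/mol and leaves 0.1 kcal/mol: within the allowance. The 98 steps counted do not include this step.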